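`[H]/N=C1/C[C@@:5]2(C)[CH-:6][N@@H+:3]12`

Student: How far does the barrier of this ring opening move when the level of theory is changed?

Tutor: Begin with the bonds. N3-C5 breaks, and that is the only bond that is cut as drawn. C5-C6 rises to a double bond in the same step. Now look at where these atoms sit in the starting structure `[H]/N=C1/C[C@@:5]2(C)[CH-:6][N@@H+:3]12`. N3, C5 and C6 are joined to one another in a three-membered ring; N3 carries a hydrogen and a formal positive charge, C6 carries a hydrogen and a formal negative charge, and C5 bears the methyl group. N3 and C5 also belong to a four-membered ring that holds the carbon of the imine group and a methylene group. Once the shared bond is gone, both small rings merge into one five-membered ring, and the formal charges vanish: the product is `[H]/N=C1/C[C:5](C)=[CH:6][NH:3]1`, with a neutral nitrogen next to the new double bond. At the saddle point the reacting atoms form a ring of three atoms.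

The saddle point and the minima on both sides were optimised once, and every other level is a single point on those geometries. A word on conventions comes next: what follows is electronic energy at B3LYP-D3(BJ)/def2-SVP in the gas phase wherever nothing else is named, with each barrier counted from the minimum at the reactant end of the path.

How high is the climb at the geometry's own level? The calculation gives a 5.7 kcal/mol barrier in electronic energy above the minimum at the reactant end of the path at B3LYP-D3(BJ)/def2-SVP in the gas phase, and for the whole step a -95.8 kcal/mol reaction energy in electronic energy between the minima at the two ends of the path at B3LYP-D3(BJ)/def2-SVP in the gas phase.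

What remains when the dispersion term is left out? Then the calculation gives a 5.6 kcal/mol barrier in electronic energy above the minimum at the reactant end of the path at B3LYP/def2-SVP//B3LYP-D3(BJ)/def2-SVP in the gas phase, beside a -96.1 kcal/mol reaction energy in electronic energy between the minima at the two ends of the path at B3LYP/def2-SVP//B3LYP-D3(BJ)/def2-SVP in the gas phase. As for the difference, at B3LYP-D3(BJ)/def2-SVP, in electronic energy, the D3(BJ) dispersion term moves the barrier, counted from the minimum at the reactant end of the path, by 0.1 kcal/mol, which counts as about the same.

What does the third level make of the same step? Here the calculation gives a 7.7 kcal/mol barrier in electronic energy above the minimum at the reactant end of the path at M06-2X/def2-TZVP//B3LYP-D3(BJ)/def2-SVP in the gas phase, along with a -91.1 kcal/mol reaction energy in electronic energy between the minima at the two ends of the path at M06-2X/def2-TZVP//B3LYP-D3(BJ)/def2-SVP in the gas phase. For the barrier, the calculation finds that going from B3LYP-D3(BJ)/def2-SVP to M06-2X/def2-TZVP//B3LYP-D3(BJ)/def2-SVP, in electronic energy in the gas phase, raises the barrier, counted from the minimum at the reactant end of the path, by 2.0 kcal/mol.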